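`C/[N:6]=[C:9](\C(F)(F)F)[O:8][c:3]1ccc([N+](=O)[O-])cc1>>C[N:6]([C:9](C(F)(F)F)=[O:8])[c:3]1ccc([N+](=O)[O-])cc1`

`CCOc1cc[c:3]([O:8]/[C:9](C(F)(F)F)=[N:6]/C)cc1>>CCOc1cc[c:3]([N:6](C)[C:9](C(F)(F)F)=[O:8])cc1`

Taken from left to right as drawn, the one reaction is a Chapman rearrangement and so is the other.

The single change between the two structures is one ring substituent: the nitro member has a nitro group where the ethoxy member has an ethoxy group. On the left-hand side of each reaction stands one molecule, a para-disubstituted benzene ring whose carbon C3 is bonded to O8. O8 links C3 to C9, and C9 is double-bonded to N6, which carries a methyl group. C9 also bears a trifluoromethyl group. On the right-hand side stands one molecule again, an isomer of the left-hand one: N6 is bonded to C3, to the methyl group and to C9, and O8 sits on C9 as a carbonyl oxygen, bonded to no other atom.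

For both members the bond changes are these. C3-N6 forms and C3-O8 breaks. O8-C9 rises to a double bond and C9-N6 drops to a single bond.

The changed group is bonded to none of C3, N6, O8 and C9, and its ring carbon is a neighbour of none of them. It stands para to C3, three ring bonds away, on both sides of the reaction: across the ring from the carbon carrying O8 on the left-hand side, and across the ring from the carbon carrying N6 on the right-hand side.

Neither the level nor the medium changes: each number is a reaction energy at B3LYP-D3(BJ)/def2-SVP in the gas phase; lower means further towards the negative; at 1.0 kcal/mol or less apart, two reaction energies are too close to call; the four numbers rest on the structures optimised at B3LYP-D3(BJ)/def2-SVP, on which the harmonic frequencies are computed at the same level; either member's reaction energy is a difference between the reactant and the product, each at its lowest located minimum: right-hand side less left-hand side; free energy is meant at 298.15 K, with each molecule as an ideal gas at 1 atm.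

Taken in electronic energy, the reaction energy is -19.8 kcal/mol in the nitro member's case and -22.8 kcal/mol in the ethoxy member's: a difference of 3.0 kcal/mol, and the ethoxy member lies lower.

In free energy the reaction energy of the nitro member is -19.1 kcal/mol and that of the ethoxy member -21.6 kcal/mol; the two differ by 2.5 kcal/mol, with the ethoxy member the lower.

The difference, the ethoxy member's reaction energy less the nitro member's, is itself a reaction energy: that of a formal exchange, the ethoxy member's reaction run forwards and the nitro member's run backwards.

The step from electronic energy to free energy changes the reaction energy of the nitro member by +0.7 kcal/mol and that of the ethoxy member by +1.2 kcal/mol; the difference was -3.0 kcal/mol and becomes -2.5 kcal/mol: a change of 0.5 kcal/mol.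

Within the class (178 counted pairs from 132 reactions), a pair's difference changes by a median of 0.5 kcal/mol, against 1.0 kcal/mol for a reaction energy alone, both as sizes; in eight pairs out of ten the change is 0.9 kcal/mol or less; ranking is possible in electronic energy for 67 pairs: in free energy the ranking comes out the same in 55, opposite in none, too close to call in 12; this pair is part of that count.

On a further pair from this class, take the difference as it stands in electronic energy and use that value in free energy: eight pairs out of ten stay within 0.9 kcal/mol; in 55 of the 67 ranked pairs the lower member stays the same; single reaction energies are shifted at least twice as much, 1.0 kcal/mol against 0.5 kcal/mol in the median; what is measured is the change of the kind of energy, not the error of the harmonic treatment.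

This pair's own difference changes by 0.5 kcal/mol between the two settings, within the rule's 0.9 kcal/mol; the ethoxy member stays the lower member, in electronic energy and in free energy.

How often such an estimate holds was counted on some computed cases of the class; for further cases it may hold less often.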